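Which bonds have to be made and broken in `COC(=O)[CH:9]=[N+:3]=[N-:7].C/[N:8]=[CH:5]/CC(F)(F)F>>COC(=O)[C@H:9]1[N:3]=[N:7][N:8](C)[C@@H:5]1CC(F)(F)F`? As drawn, from left to right, this step is a 1,3-dipolar cycloaddition of a diazo compound to an imine. Two bonds form, C9-C5 and N7-N8, and you can find both by following the labels across the arrow. Nothing breaks outright.

What do you have on the left? One partner is methyl diazoacetate, `COC(=O)[CH:9]=[N+:3]=[N-:7]`. Its C9 carries one hydrogen and the methyl ester group, and from C9 runs a chain of two nitrogens: N3 in the middle with a formal positive charge, N7 at the end with a formal negative charge. The other partner is the imine `C/[N:8]=[CH:5]/CC(F)(F)F`. Its N8 carries a methyl group, and its C5 carries one hydrogen and a methylene that bears a trifluoromethyl group.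

Where do the new bonds go? C9, the carbon of the diazo group, joins C5, the carbon of the imine, and N7, the end of the nitrogen chain, joins N8, the imine nitrogen. And the double bonds at these atoms? C9-N3 drops to a single bond, and C5-N8 drops to a single bond. N3-N7 is drawn as a double bond on both sides of the arrow.

What is new on the right? The product is a neutral five-membered ring, closed by C9-C5 and N7-N8. In it C9 bears the ester group and its hydrogen, C5 bears the trifluoroethyl side chain and its hydrogen, and N8 bears its methyl group. N3 and N7 carry only their ring bonds. Both C9 and C5 are stereocentres in the product, each drawn with a defined configuration.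

Electronic energies in the gas phase, barriers from the separated molecules; both levels on geometries from B3LYP-D3(BJ)/def2-SVP. At M06-2X/def2-TZVP this step's barrier is 25.9 kcal/mol, at ωB97M-V/def2-TZVP 23.4 kcal/mol: a move by -2.5 kcal/mol. In its class, 54 steps computed alike, the same change comes to -1.8 kcal/mol in the median and to between -2.4 kcal/mol and -0.9 kcal/mol in eight of ten: this step lies under the lower end of that span. A next step of this class computed alike: its barrier at M06-2X/def2-TZVP plus the class's median, give or take 0.9 kcal/mol, is what to expect at ωB97M-V/def2-TZVP: it held in eight of ten or more of these steps. This step's own sum, 24.1 kcal/mol, misses its barrier at ωB97M-V/def2-TZVP by 0.7 kcal/mol: within the allowance; the allowance is the longer of the span's two sides, so a step beyond the span's nearer end can still lie within the allowance; with nothing added the two barriers lie 2.5 kcal/mol apart; this step is one of the 54 steps counted.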